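In `O=[C:5]=[CH:9]Br.C1COC(C[CH:6]=[O:1])O1>>O=[C:5]1[C@@H:9](Br)[C@H:6](CC2OCCO2)[O:1]1` the bonds to make are C9-C6 and C5-O1, while C9-C5 and C6-O1 each drop to a single bond. As drawn, from left to right, this step is a [2+2] cycloaddition of a ketene with a carbonyl compound to a beta-lactone. The ketene `O=[C:5]=[CH:9]Br` has C5 at the centre of its two adjacent double bonds, one to its own oxygen and one to C9, and C9 carries one bromine and one hydrogen. The partner `[O:1]=[CH:6]CC1OCCO1` is an aldehyde: C6 carries one hydrogen and a double bond to O1, and its remaining bond goes to a methylene group. That methylene leads on to the acetal carbon of a five-membered dioxolane ring, which holds two oxygens. On the product side there is one molecule, `O=[C:5]1[O:1][C@@H:6](CC2OCCO2)[C@@H:9]1Br`. Its four-membered ring is made up of C5, C9, C6 and O1, with O1 as the ring oxygen and C5 as the carbonyl carbon of the lactone. The bromine on C9 and the methylene arm on C6 are substituents on neighbouring ring carbons. Both of these carbons are stereocentres in the product, and the drawing fixes the configuration at each. Only the level of the energy changes: the geometries are those of B3LYP-D3(BJ)/def2-SVP; all energies are electronic energies in the gas phase; each reaction energy is taken between the separate, relaxed molecules of the two sides. This step's reaction energy reads -38.4 kcal/mol at M06-2X/def2-TZVP and -39.9 kcal/mol at ωB97M-V/def2-TZVP: a shift of -1.5 kcal/mol. For this class (383 counted steps), the shift has its median at -1.7 kcal/mol; -2.2 kcal/mol to -1.2 kcal/mol holds eight of ten; among those counted, this step lies inside that span. As to a further step of the class, its reaction energy at M06-2X/def2-TZVP less 1.7 kcal/mol stands for the one at ωB97M-V/def2-TZVP, give or take 0.5 kcal/mol, as far as that span reaches from the median; such a margin covers the move from one level to the other and says nothing of the error left at the second. For this step the rule yields -38.4 kcal/mol less 1.7 kcal/mol, that is -40.1 kcal/mol; the value computed at ωB97M-V/def2-TZVP is -39.9 kcal/mol, 0.2 kcal/mol away, inside the margin.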